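`C[C@@:8]12[CH:6]=[CH:10][C@@H:2]([C:5](=O)[O:3]1)[CH:7]=[C:1]2C(F)(F)F`

Question: what does exchanging the trifluoromethyl group on C1 for a methylthio group do to the barrier for loss of carbon dioxide from this bridged lactone?

Answer: the two reactants are `C[C@@:8]12[CH:6]=[CH:10][C@@H:2]([C:5](=O)[O:3]1)[CH:7]=[C:1]2C(F)(F)F`, with the trifluoromethyl group on C1, and `CS[C:1]1=[CH:7][C@H:2]2[CH:10]=[CH:6][C@:8]1(C)[O:3][C:5]2=O`, with the methylthio group on C1. In both, C1 is doubly bonded to C7 and singly bonded to C8, and C8 also carries a methyl group and the ring oxygen O3. O3 is joined to the carbonyl carbon C5, and C5 is joined to C2. As drawn for the first member, the step is `C[C@@:8]12[CH:6]=[CH:10][C@@H:2]([C:5](=O)[O:3]1)[CH:7]=[C:1]2C(F)(F)F>>C[c:8]1[cH:6][cH:10][cH:2][cH:7][c:1]1C(F)(F)F.O=[C:5]=[O:3]`. Two bonds break, C2-C5 and C8-O3. C5 and O3 leave as carbon dioxide, and C8, C6, C10, C2, C7 and C1 end as a benzene ring. The varied group sits on C1, which is on neither breaking bond and stands next to C8, the carbon of the C8-O3 bond.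

The forecaster reasoned that C8-O3 would break further than C2-C5 at the transition state. It reasoned that positive charge would then spread over C8, C1 and C7. The forecaster thought that the sulfur lone pair of the methylthio group would stabilize that fragment, which is probably mistaken, since an allyl cation carries its charge mainly on the end carbons and the group sits on the middle one, C1. The trifluoromethyl group was thought to destabilize positive charge beside it. The forecaster expected conjugation in the reactant to damp part of the effect. The forecaster concluded that the methylthio member would have the lower barrier, and it guessed a figure for the gap.

Energies are given in electronic energy at ωB97M-V/def2-TZVP//B3LYP-D3(BJ)/def2-SVP in the gas phase, unless something else is named, and a barrier is counted from the reactant at its lowest located minimum. On the order of the two members, the blind forecast that the methylthio member would have the lower barrier does not hold: the barrier in electronic energy above the reactant at its lowest located minimum at ωB97M-V/def2-TZVP//B3LYP-D3(BJ)/def2-SVP in the gas phase for the methylthio member, 19.0 kcal/mol, is higher than that for the trifluoromethyl member, 17.3 kcal/mol. The blind forecast of 2.0 kcal/mol for the gap by which the methylthio member would lie below the other, both barriers taken in electronic energy above the reactant at its lowest located minimum at ωB97M-V/def2-TZVP//B3LYP-D3(BJ)/def2-SVP in the gas phase, came out 3.7 kcal/mol too large. With the methylthio group in place of the trifluoromethyl group on C1, the barrier in electronic energy above the reactant at its lowest located minimum at ωB97M-V/def2-TZVP//B3LYP-D3(BJ)/def2-SVP in the gas phase of the methylthio member lies 1.7 kcal/mol above that of the trifluoromethyl member.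

What of the transition states? The bond orders are of Wiberg's kind, in the IAO basis, at B3LYP-D3(BJ)/def2-SVP. C8-O3 stands beside the varied group, and C2-C5 lies beyond C7. Which of them has moved further in each member? In turn, C8-O3 is further along than C2-C5 at the transition state of the trifluoromethyl member, and C8-O3 is further along than C2-C5 at the transition state of the methylthio member. Set side by side, the two members are about the same in the C2-C5 distance, the C8-O3 distance, the share of its change in bond order that C2-C5 has made and the share of its change in bond order that C8-O3 has made, all at the transition state. Along the path, the transition state is early in both members.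

At the end of the step stand `Cc1ccccc1C(F)(F)F` and `CSc1ccccc1C`, each beside carbon dioxide. For the energy of the whole step, the reaction energy in electronic energy between the separate, relaxed molecules of the two sides at ωB97M-V/def2-TZVP//B3LYP-D3(BJ)/def2-SVP in the gas phase for the trifluoromethyl member, -42.3 kcal/mol, is lower than that for the methylthio member, -39.9 kcal/mol. For the method that supplied the geometries, the barrier in electronic energy above the reactant at its lowest located minimum at B3LYP-D3(BJ)/def2-SVP in the gas phase for the methylthio member, 14.0 kcal/mol, is higher than that for the trifluoromethyl member, 12.5 kcal/mol.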